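If one saddle point can be quoted with several barriers, which number is the barrier of this step?

Let us start with the bonds, and with the reaction as drawn: `O=[c:7]1[o:3][n:2][c:8](-[c:5]2ccccc2Br)[o:4]1>>O=[C:7]=[O:3].Brc1cccc[c:5]1[N:2]=[C:8]=[O:4]`. Three bonds break: C5-C8, N2-O3 and C7-O4. One bond forms: C5-N2. C8-O4 rises to a double bond, and O3-C7 rises to a double bond as well. Now follow the atoms. C5 is the carbon of the benzene ring next to the one bearing bromine, and it trades C8 for N2 as its partner. C7 leaves with O3 and its own doubly bonded oxygen, while C8 keeps both N2 and O4. The five-membered ring of the reactant is absent from the products, which are two separate molecules. As drawn, from left to right, this step is a loss of carbon dioxide from a dioxazolone to an isocyanate (the Lossen type).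

Now to your question. A barrier is a difference between two energies, that of the saddle point and that of a reference point, so we have to say what is subtracted from what. How high does this saddle point stand above the reactant? And how far does that height depend on the method used for the energies? The convention comes in here: the level is ωB97M-V/def2-TZVP//B3LYP-D3(BJ)/def2-SVP in the gas phase and the energies are given in electronic energy, unless something else is named; a barrier is counted from the reactant at its lowest located minimum. On that footing, the step has a barrier in electronic energy above the reactant at its lowest located minimum at ωB97M-V/def2-TZVP//B3LYP-D3(BJ)/def2-SVP in the gas phase that comes to 41.2 kcal/mol.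

Next, keep the saddle point and the minima exactly as they are, and change only the method that assigns them energies. Side by side, the barrier in electronic energy above the reactant at its lowest located minimum in the gas phase, always with the saddle point and the minima on both sides as optimised at B3LYP-D3(BJ)/def2-SVP, comes to 38.8 kcal/mol at B3LYP-D3(BJ)/def2-SVP, 49.4 kcal/mol at M06-2X/6-31G(d), 46.2 kcal/mol at M06-2X/def2-TZVP, 42.0 kcal/mol at ωB97X-D/def2-TZVP and 41.2 kcal/mol at ωB97M-V/def2-TZVP. All five numbers belong to one and the same saddle point. Each can also be set against the level that supplied the geometries. Taking these comparisons one at a time, in electronic energy in the gas phase, the change from B3LYP-D3(BJ)/def2-SVP to M06-2X/6-31G(d)//B3LYP-D3(BJ)/def2-SVP raises the barrier, counted from the reactant at its lowest located minimum, by 10.5 kcal/mol. Likewise, in electronic energy in the gas phase, the change from B3LYP-D3(BJ)/def2-SVP to M06-2X/def2-TZVP//B3LYP-D3(BJ)/def2-SVP raises the barrier, counted from the reactant at its lowest located minimum, by 7.3 kcal/mol. In the same way, in electronic energy in the gas phase, the change from B3LYP-D3(BJ)/def2-SVP to ωB97X-D/def2-TZVP//B3LYP-D3(BJ)/def2-SVP raises the barrier, counted from the reactant at its lowest located minimum, by 3.1 kcal/mol.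

Finally, where does the step lead? The path arrives at `O=C=O` and `O=C=Nc1ccccc1Br`, with the bromine-bearing ring now attached to nitrogen. The step has a -51.1 kcal/mol reaction energy in electronic energy between the minima at the two ends of the path at B3LYP-D3(BJ)/def2-SVP in the gas phase. The calculation also finds a -46.2 kcal/mol reaction energy in electronic energy between the minima at the two ends of the path at ωB97M-V/def2-TZVP//B3LYP-D3(BJ)/def2-SVP in the gas phase.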